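Start with the groups around the atoms that react, in the reaction as drawn: `CCC[C:2](=[C:7]=[O:4])[C:6](C)=[O:9].C1C[C:3](=[O:5])C1>>CCC[C:2]1=[C:6](C)[O:9][C:3]2(CCC2)[O:5][C:7]1=[O:4]`. The step drawn here, read from left to right, is a [4+2] cycloaddition of an alpha-oxoketene with a carbonyl compound to a 1,3-dioxin-4-one. What do you see on the left-hand molecule? C2 carries three things: a propyl chain, the ketene carbon C7, and the acetyl carbon C6. C7 is doubly bonded to C2 on one side and to O4 on the other, and it bears nothing else. C6 bears a methyl group and a double bond to O9. And the other molecule? It is cyclobutanone: C3 is the carbonyl carbon, doubly bonded to O5, and it stands in a four-membered ring of carbons, with a methylene group on either side.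

Which atoms of the left-hand molecule take part? Read along the chain O9, C6, C2, C7: you have four atoms, with O9 at one end and C7 at the other. Cyclobutanone offers two atoms, C3 and O5. Now the bonds. Two bonds form: O9-C3 joins the acetyl oxygen to the carbonyl carbon, and C7-O5 joins the ketene carbon to the carbonyl oxygen. No bond breaks outright. O9-C6 drops to a single bond, C3-O5 drops to a single bond, and C2-C7 drops to a single bond, while C6-C2, drawn single on the left, rises to a double bond.

What is new in the product? A six-membered ring holding two oxygens, O9 and O5, both on C3. C3 keeps its four-membered ring, and so it is the one atom shared by the two rings.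

On geometries from B3LYP-D3(BJ)/def2-SVP throughout: electronic energies in the gas phase, with barriers from the separated molecules. The barrier of this step: 2.2 kcal/mol at B3LYP-D3(BJ)/def2-SVP; 6.9 kcal/mol at B3LYP-D3(BJ)/def2-TZVP; the move, +4.7 kcal/mol. Eight of ten of the 56 steps of its class computed alike show a move between +3.5 kcal/mol and +5.3 kcal/mol, with a median of +4.4 kcal/mol: this step lies inside that span. A next step of this class computed alike: its barrier at B3LYP-D3(BJ)/def2-SVP plus the class's median, give or take 0.9 kcal/mol, is what to expect at B3LYP-D3(BJ)/def2-TZVP: it held in eight of ten or more of these steps. For this step too the sum came within the allowance: 6.6 kcal/mol, 0.3 kcal/mol from its barrier at B3LYP-D3(BJ)/def2-TZVP; without the median added the miss is 4.7 kcal/mol; this step is itself among the 56 steps counted.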